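Problem as set: take the rearrangement `C[O:4][C:2]1(C)[NH:9][CH:8]1O>>[H]/[N:9]=[C:2](\C)[CH:8](O)[O:4]C`, in which one molecule gives one molecule. How high is the barrier, and where does the transition state stand between the two sides? On the convention for the answer: the level is B3LYP-D3/TZVP in the gas phase and the energies are given in electronic energy, unless something else is named; a barrier is counted from the reactant as the data set optimised it on its own. The RGD1 data set gives the energies, at B3LYP-D3/TZVP; ours, on the set's geometries, are the bond orders and charges, at B3LYP-D3(BJ)/def2-SVP; the set assigned the saddle point to this reaction with a trained classifier, and it reports no path followed from it at a DFT level. The data set lists this step in the opposite direction: the side told here as the reactant is the one that it lists as the product, and the barrier told here is counted from the data set's own energies of the saddle point and of that side.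

Solution, beginning with what the drawing shows. The reactant `C[O:4][C:2]1(C)[NH:9][CH:8]1O` is a three-membered ring made of C2, N9 and C8. C2 carries a methyl group and the methoxy oxygen O4. C8 carries a hydroxyl group and one hydrogen. N9 carries one hydrogen. In the product `[H]/[N:9]=[C:2](\C)[CH:8](O)[O:4]C` the ring is gone. The ring bond C8-N9 breaks. The bond C2-O4 breaks. The bond C8-O4 forms, so the methoxy group sits on the neighbouring carbon in the product, next to the hydroxyl group. The bond C2-N9 rises to a double bond. The reacting atoms C2, O4, C8 and N9 make a ring of four atoms at the saddle point.

The questions to settle are how stretched the ring bond is, how close the oxygen has come to its new carbon, how the changes compare, and what all this costs.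

Now what one would expect from the structures alone. The forecaster pictured the oxygen as a bridge between its old and its new carbon, with neither bond made nor broken. It reasoned that C8 would take on cationic character as the ring opens, and that the hydroxyl group on C8 would support that centre. The forecaster thought that the lone pair of N9 would help the methoxy group to leave C2. The forecaster concluded that C8-N9 should be stretched beyond a normal single bond, and that it should be slightly longer than C8-O4 since the cationic centre would be largely developed when the oxygen arrives. For the energy, the forecaster argued that opening the small ring should help, but that a bridged and partly charge-separated arrangement with no solvent around it should be costly.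

Geometry next. The calculation gives 2.19 Å for C8-N9 and 1.67 Å for C2-O4 and 2.25 Å for C8-O4 at the transition state. The guess that C8-N9 would be slightly longer than C8-O4 did not hold. On the ring bond: the forecast of 2.05 Å for C8-N9 came out 0.14 Å too short, which counts as a hit. On the new carbon-oxygen contact: the forecast of 2.00 Å for C8-O4 came out 0.25 Å too short. For the two bonds of the oxygen, C2-O4 at the transition state, 1.67 Å, is shorter than C8-O4, 2.25 Å.

Before the bond orders, a note on what they mean: the charges are IAO charges and the bond orders are of Wiberg's kind, in the IAO basis, at B3LYP-D3(BJ)/def2-SVP on the data set's geometries. On how far each bond has come: C8-N9 has made 76% of its change in bond order at the transition state, C2-O4 has made 43% of its change in bond order, and C8-O4 has made 17% of its change in bond order. The calculation also gives C2-N9 with a bond order of 1.33. For the comparison of ring opening and bond making, C8-N9 is further along than C8-O4 at the transition state. Over the set, on average the three forming and breaking bonds stand at 45% of their change in bond order at the transition state, and this is a central transition state.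

The charges speak to the question of a cationic carbon. The calculation puts 0.26 e on C8 at the transition state and 0.25 e on C2. The two heteroatoms carry -0.50 e on O4 and -0.61 e on N9.

Energy. For the climb the calculation gives a barrier in electronic energy at B3LYP-D3/TZVP in the gas phase (above the reactant as the data set optimised it on its own) that comes to 44.6 kcal/mol. On the barrier: the blind forecast of 35.0 kcal/mol for the barrier in electronic energy at B3LYP-D3/TZVP in the gas phase (above the reactant as the data set optimised it on its own) came out 9.6 kcal/mol too low. Between the two sides the calculation gives a reaction energy in electronic energy at B3LYP-D3/TZVP in the gas phase (between the molecules of the two sides, each as the data set optimised it on its own) that comes to -23.5 kcal/mol. For the way back it gives a 68.2 kcal/mol reverse barrier in electronic energy at B3LYP-D3/TZVP in the gas phase (above the product as the data set optimised it on its own).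

The answer: a barrier of 44.6 kcal/mol in electronic energy at B3LYP-D3/TZVP in the gas phase (above the reactant as the data set optimised it on its own); a central transition state.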